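`C[C:2](=[CH:9][CH-:4][N+:6](c1ccc([N+](=O)[O-])cc1)=[CH2:8])[CH3:3]>>C[C:2](/[CH:9]=[CH:4]\[N:6](c1ccc([N+](=O)[O-])cc1)[CH3:8])=[CH2:3]`

`C[C:2](=[CH:9][CH-:4][N+:6](c1ccccc1Cl)=[CH2:8])[CH3:3]>>C[C:2](/[CH:9]=[CH:4]\[N:6](c1ccccc1Cl)[CH3:8])=[CH2:3]`

The two reactions shown share their class: either one, taken from left to right as drawn, is a [1,6] shift of hydrogen from a methyl group, cis to the dipole on the far carbon of the vinyl group, to the methylene end of a vinyl azomethine ylide, giving an N-methyl-1-aminodiene.

The single change between the two structures is the aryl group on N6: a 4-nitrophenyl group in the 4-nitrophenyl member, a 2-chlorophenyl group in the 2-chlorophenyl member. The left-hand side of each reaction is a vinyl azomethine ylide. There N6 carries a formal positive charge and a double bond to the methylene carbon C8, and C4, bonded to N6, carries a formal negative charge. C9 links C4 to C2 and has a double bond to C2. C2 bears two methyl groups, and C3, the carbon that holds H3, belongs to one of them. The right-hand side of each reaction is the aminodiene, with no formal charge on N6 or C4, with C8 as a methyl carbon on N6 and with C3 as a methylene end on C2. The H3-C8 bond forms and the H3-C3 bond breaks. C3-C2 rises to a double bond, C9-C4 rises to a double bond with C2 and N6 cis across it, C2-C9 drops to a single bond and N6-C8 drops to a single bond. On both sides the aryl ring is bonded directly to N6, an atom whose bond to C8 changes. The chlorine stands on the ring carbon next to the one bonded to N6, and the nitro group stands para to N6; no bond of either ring changes.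

A difference of 1.0 kcal/mol or less is too close to call; above that, the lower reaction energy is the more negative or less positive one; structures are not part of the comparison: reactants and products are those optimised at B3LYP-D3(BJ)/def2-SVP for both levels; gas phase and electronic energy are common to the four reaction energies; one definition serves both members: right-hand side less left-hand side, taken between the reactant and the product, each at its lowest located minimum.

At B3LYP/def2-SVP the 4-nitrophenyl member shows a reaction energy of -27.1 kcal/mol, the 2-chlorophenyl member one of -21.3 kcal/mol; the two differ by 5.8 kcal/mol, with the 4-nitrophenyl member the lower.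

The reaction energies at B3LYP-D3(BJ)/def2-SVP are -28.4 kcal/mol (the 4-nitrophenyl member) and -24.2 kcal/mol (the 2-chlorophenyl member); the 4-nitrophenyl member's reaction energy is the lower of the two, by 4.2 kcal/mol.

The difference, the 2-chlorophenyl member's reaction energy less the 4-nitrophenyl member's, is what a formal exchange would cost or give: the 2-chlorophenyl member's reaction forwards together with the 4-nitrophenyl member's backwards.

The step from B3LYP/def2-SVP to B3LYP-D3(BJ)/def2-SVP changes the reaction energy of the 4-nitrophenyl member by -1.3 kcal/mol and that of the 2-chlorophenyl member by -2.9 kcal/mol; the difference reads +5.8 kcal/mol at B3LYP/def2-SVP and +4.2 kcal/mol at B3LYP-D3(BJ)/def2-SVP and so changes by 1.6 kcal/mol.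

In this class, where 58 pairs of 63 reactions are counted, the median shift of a reaction energy is 1.0 kcal/mol in size, the median change of a difference 0.4 kcal/mol; eight in ten differences change by 1.0 kcal/mol or less; 50 pairs can be ranked at B3LYP/def2-SVP, and at B3LYP-D3(BJ)/def2-SVP the ranking is unchanged in 49, reversed in none and lost, as too close, in 1; this pair is one of the pairs counted for the class.

In the case of one more pair from this class, estimate the difference at B3LYP-D3(BJ)/def2-SVP by the one at B3LYP/def2-SVP; eight times out of ten the two lie within 1.0 kcal/mol; in 49 of the 50 ranked pairs the lower member stays the same; for a single reaction energy the median shift is 1.0 kcal/mol: at least twice a difference's 0.4 kcal/mol; the 1.0 kcal/mol reflects how the differences scatter, not how accurate either level is.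

This pair: a change of 1.6 kcal/mol in the difference, outside the 1.0 kcal/mol that covers eight pairs in ten; the 4-nitrophenyl member stays the lower member, at B3LYP/def2-SVP and at B3LYP-D3(BJ)/def2-SVP.

How often such an estimate holds was counted on some computed cases of the class; for further cases it may hold less often.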